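The reaction as drawn for the methoxymethyl member is `c1ccc([C:9]#[N+:4][S-:8])cc1.COC[C:5]#[CH:1]>>COC[c:5]1[c:9](-c2ccccc2)[n:4][s:8][cH:1]1`, and the chloro member is the same reaction with a different alkyne, `c1ccc([C:9]#[N+:4][S-:8])cc1.Cl[C:5]#[CH:1]>>Cl[c:5]1[c:9](-c2ccccc2)[n:4][s:8][cH:1]1`. One partner is the same in both, `[S-:8][N+:4]#[C:9]c1ccccc1`. In it, C9 bears a phenyl ring and is triple-bonded to N4, N4 carries a formal plus charge, and S8 at the end of the chain carries a formal minus charge. The other partner is a terminal alkyne. C1 bears a hydrogen in both members, and C5 bears the group that is changed. Two bonds form, C9-C5 and S8-C1. The product `COCc1csnc1-c1ccccc1` has a five-membered ring with sulfur and nitrogen side by side.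

The change therefore sits directly on a reacting atom, C5, which gains a bond to C9. The methoxymethyl group reaches C5 through its methylene carbon, with the oxygen one atom out from there, while chlorine is bonded straight to C5. What does this swap do to the barrier? What happens to the new bond at C5, and to the new bond at C1, two atoms away from the group?

Unless something else is named, barriers are counted from the separated molecules and given in electronic energy, in the gas phase, at ωB97M-V/def2-TZVP//B3LYP-D3(BJ)/def2-SVP. In the calculation, going from the methoxymethyl member to the chloro member raises the barrier in electronic energy above the separated molecules at ωB97M-V/def2-TZVP//B3LYP-D3(BJ)/def2-SVP in the gas phase by 1.6 kcal/mol, from 10.8 kcal/mol to 12.4 kcal/mol.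

Now the two transition states, beginning with C9-C5, the new bond at the carbon that holds the changed group. C9-C5 at the transition state of the chloro member, 2.37 Å, is longer than that bond at the transition state of the methoxymethyl member, 2.33 Å. Then comes S8-C1, at the hydrogen-bearing end of the alkyne. Here the methoxymethyl member has C9-C5 at 2.33 Å and S8-C1 at 2.66 Å at the transition state of the methoxymethyl member, and the chloro member has C9-C5 at 2.37 Å and S8-C1 at 2.66 Å at the transition state of the chloro member.

How far has each new bond come within its own member? The bond orders are of Wiberg's kind, in the IAO basis, at B3LYP-D3(BJ)/def2-SVP. By that measure, at the transition state of the methoxymethyl member, S8-C1 and C9-C5 are about equally far along, and at the transition state of the chloro member, S8-C1 and C9-C5 are about equally far along. On the position along the path, the transition state is early in both members. Setting the members side by side, the two members are about the same in the S8-C1 distance, the mean share of their change in bond order that the two forming bonds have made and the synchronicity, all at the transition state.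

Where does the step end? Both members finish at the closed ring, and the reaction energy in electronic energy between the separate, relaxed molecules of the two sides at ωB97M-V/def2-TZVP//B3LYP-D3(BJ)/def2-SVP in the gas phase for the methoxymethyl member, -87.1 kcal/mol, is higher than that for the chloro member, -90.2 kcal/mol.

Turning to the method that supplied the geometries, the barrier in electronic energy above the separated molecules at B3LYP-D3(BJ)/def2-SVP in the gas phase for the chloro member, 8.6 kcal/mol, is higher than that for the methoxymethyl member, 7.1 kcal/mol.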